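`C[C:5]([CH:1]=[CH2:9])=[CH2:6].Fc1c(F)c(F)c(C[CH:8]=[O:4])c(F)c1F>>C[C:5]1=[CH:1][CH2:9][C@H:8](Cc2c(F)c(F)c(F)c(F)c2F)[O:4][CH2:6]1`

`C[C:5]([CH:1]=[CH2:9])=[CH2:6].FC[CH:8]=[O:4]>>C[C:5]1=[CH:1][CH2:9][C@H:8](CF)[O:4][CH2:6]1`

The pair shown is made of two reactions of a single class: each time, from left to right as drawn, a hetero-Diels-Alder reaction of a diene with a heterodienophile.

One group is exchanged between the two structures: where the pentafluorophenyl member carries a pentafluorophenyl group, the fluoro member carries a fluorine atom. On the left-hand side of each reaction stand two molecules. One is the same diene in both members, a four-carbon chain C9, C1, C5, C6 with double bonds between C9 and C1 and between C5 and C6, and a methyl group on C5. The other is an aldehyde with carbonyl carbon C8 and carbonyl oxygen O4, and it alone bears the exchanged group. On the right-hand side of each reaction stands one molecule, with a six-membered ring made of C5, C1, C9, C8, O4 and C6. In both members, the right-hand side has two bonds that the left-hand side lacks: C9-C8 and C6-O4, each a new bond. No bond is gone outright: C9-C1, C5-C6 and C8-O4 each drops to a single bond, and C1-C5 rises to a double bond. The exchanged group sits on none of the atoms whose bonds change. In the aldehyde it is attached to the methylene carbon bonded to C8; in the ring product that methylene carbon stands outside the ring as a substituent on C8 and carries the exchanged group.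

The structures of reactants and products were optimised once, at B3LYP-D3(BJ)/def2-SVP, and both levels use them; the four reaction energies are electronic energies, computed for the gas phase; lower means further towards the negative; at 1.0 kcal/mol or less apart, two reaction energies are too close to call; both reaction energies are defined alike: the difference between the separate, relaxed molecules of the two sides, with the left-hand side subtracted.

For the reaction energy at B3LYP/def2-SVP the calculation returns -23.5 kcal/mol for the pentafluorophenyl member and -25.9 kcal/mol for the fluoro member: the fluoro member is lower in reaction energy by 2.4 kcal/mol.

The reaction energies at B3LYP-D3(BJ)/def2-SVP are -29.4 kcal/mol (the pentafluorophenyl member) and -31.0 kcal/mol (the fluoro member); the fluoro member's reaction energy is the lower of the two, by 1.6 kcal/mol.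

The difference, the fluoro member's reaction energy less the pentafluorophenyl member's, is what a formal exchange would cost or give: the fluoro member's reaction forwards together with the pentafluorophenyl member's backwards.

The step from B3LYP/def2-SVP to B3LYP-D3(BJ)/def2-SVP changes the reaction energy of the pentafluorophenyl member by -5.9 kcal/mol and that of the fluoro member by -5.1 kcal/mol; that takes the difference from -2.4 kcal/mol to -1.6 kcal/mol: a change of 0.8 kcal/mol.

For 1,499 counted pairs from 1,358 reactions of the class, signs aside, the median is 6.8 kcal/mol for a reaction energy's shift and 0.4 kcal/mol for a difference's change, and 1.3 kcal/mol bounds the change in eight pairs out of ten; 1,148 pairs can be ranked at B3LYP/def2-SVP, and at B3LYP-D3(BJ)/def2-SVP the ranking is unchanged in 1,013, reversed in 6 and lost, as too close, in 129; the pairs counted for the class include this pair.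

Looking ahead to the next pair of this class, estimate the difference at B3LYP-D3(BJ)/def2-SVP by the one at B3LYP/def2-SVP; eight times out of ten the two lie within 1.3 kcal/mol; the lower member stays the lower in 1,013 of 1,148 pairs that can be ranked; a difference changes by 0.4 kcal/mol in the median, a reaction energy on its own shifts by 6.8 kcal/mol: at least twice as much; whether either level is right in itself, these counts do not say.

For this pair the rule is off by 0.8 kcal/mol, a miss within the 1.3 kcal/mol that covers eight pairs in ten; the ranking is the same both times: the fluoro member lies lower at B3LYP/def2-SVP and at B3LYP-D3(BJ)/def2-SVP.

How often such an estimate holds was counted on some computed cases of the class; for further cases it may hold less often.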